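`CC[c:1]1o[cH:3][cH:6][cH:8]1.N#C/[CH:2]=[CH:4]/Cl`

Study notes on one change. Both reactions use the same alkene, `N#C/[CH:2]=[CH:4]/Cl`, with the cyano group on C2 and the chlorine on C4. The furan partner differs in one group on C1: ethyl in `CC[c:1]1[cH:8][cH:6][cH:3]o1`, methoxy in `CO[c:1]1[cH:8][cH:6][cH:3]o1`. The varied group sits directly on C1, an atom that gains a bond. Two bonds form, C1-C2 and C3-C4, where C3 is the other carbon next to the ring oxygen. C8-C6 rises to a double bond, C1-C8 and C6-C3 each drop to a single bond, and C2-C4 drops to a single bond. The reacting atoms form a ring of six atoms, and the transition state is endo in both reactions.

The forecaster reasoned that ethyl would be a weak donor and would lift the furan's occupied frontier level only slightly. It expected methoxy to donate strongly into the ring and to build charge at C3. The forecaster reasoned that the oxygen lone pair would also support the positive character developing at C1. The forecaster concluded that the electronic effect would decide the pair and that the methoxy member should have the lower barrier by a clear margin.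

What follows is electronic energy at ωB97M-V/def2-TZVP on geometries from B3LYP-D3(BJ)/def2-SVP in the gas phase wherever nothing else is named, with each barrier counted from the separated molecules. The blind forecast that the methoxy member would have the lower barrier holds: the barrier in electronic energy above the separated molecules at ωB97M-V/def2-TZVP//B3LYP-D3(BJ)/def2-SVP in the gas phase for the ethyl member, 18.0 kcal/mol, is higher than that for the methoxy member, 16.4 kcal/mol. As for the size of the gap, the blind forecast of 4.0 kcal/mol for the gap by which the methoxy member would lie below the other, both barriers taken in electronic energy above the separated molecules at ωB97M-V/def2-TZVP//B3LYP-D3(BJ)/def2-SVP in the gas phase, came out 2.4 kcal/mol too large. In the calculation, the barrier in electronic energy above the separated molecules at ωB97M-V/def2-TZVP//B3LYP-D3(BJ)/def2-SVP in the gas phase of the methoxy member lies 1.6 kcal/mol below that of the ethyl member.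

Now the transition states. The bond orders are of Wiberg's kind, in the IAO basis, at B3LYP-D3(BJ)/def2-SVP. The varied group stands on C1. The bond to ask about next is C1-C2. The share of its change in bond order that C1-C2 has made at the transition state of the methoxy member, 23%, is smaller than that at the transition state of the ethyl member, 34%. Next comes the other end of the ring closure: the two members are about the same in the mean share of their change in bond order that the two forming bonds have made and the share of its change in bond order that C3-C4 has made, all at the transition state. Within each structure, at the transition state of the ethyl member, C3-C4 is further along than C1-C2, and at the transition state of the methoxy member, C1-C2 is less advanced than C3-C4. How evenly do the two new bonds come along? The synchronicity at the transition state of the ethyl member, 0.75, is larger than that at the transition state of the methoxy member, 0.58. As for the place of the saddle point on the path, the transition state is central in both members.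

Each step ends at its product, `CC[C@@]12C=C[C@@H](O1)[C@@H](Cl)[C@@H]2C#N` for ethyl and `CO[C@]12C=C[C@H](O1)[C@H](Cl)[C@H]2C#N` for methoxy. The reaction energy in electronic energy between the separate, relaxed molecules of the two sides at ωB97M-V/def2-TZVP//B3LYP-D3(BJ)/def2-SVP in the gas phase for the methoxy member, -18.3 kcal/mol, is lower than that for the ethyl member, -16.5 kcal/mol.

Does the share of C1-C2 go along with the barrier here?

In this pair the lower barrier in electronic energy above the separated molecules at ωB97M-V/def2-TZVP//B3LYP-D3(BJ)/def2-SVP in the gas phase goes with the smaller share of its change in bond order that C1-C2 has made at the transition state.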